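The bonds to be made and broken stand in `O=C[C:5]1=[CH:1][CH2:6][S:2](=O)(=O)[CH2:4][CH:10]=[CH:7]1>>O=C/[C:5]([CH:1]=[CH2:6])=[CH:7]/[CH:10]=[CH2:4].O=[S:2]=O`: C6-S2 and C4-S2 break, and no bond forms between atoms that were apart. As drawn, from left to right, this step is a cheletropic loss of sulfur dioxide from a 2,7-dihydrothiepine 1,1-dioxide to a hexa-1,3,5-triene whose middle double bond is cis along the chain.

The reactant is a seven-membered ring of six carbon atoms and one sulfur atom. S2 lies between the methylene carbons C6 and C4 and bears two oxo oxygen atoms. C6 is bonded to C1, and C4 to C10. The ring has two carbon-carbon double bonds, one between C1 and C5 and one between C7 and C10, joined through the single bond C5-C7. C5 bears the formyl group, and C1, C7 and C10 each bear one hydrogen. Loss of both bonds to S2 opens the ring and releases S2 with its two oxygen atoms as sulfur dioxide. In the open chain, C6-C1, C5-C7 and C10-C4 each rises to a double bond, and C1-C5 and C7-C10 each drops to a single bond. C6 and C4, each bearing two hydrogens, are the terminal methylene carbons of the triene.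

In this class one molecule passes through the saddle point; its barriers here are measured from the reactant at its lowest located minimum, at B3LYP-D3(BJ)/def2-SVP, gas phase, on that level's own geometries and harmonic frequencies. Zero-point energy is what a molecule's vibrations keep at absolute zero; a barrier takes in its change from starting point to saddle point. This step's barrier goes from 20.7 kcal/mol in electronic energy to 17.8 kcal/mol with zero-point energy: by -2.9 kcal/mol. 109 steps counted for the class: a median correction of -2.7 kcal/mol, four in five between -3.0 kcal/mol and -2.5 kcal/mol; this step's correction lies inside that range. The rule to carry over: electronic barrier less 2.7 kcal/mol gives the barrier with zero-point energy, within 0.3 kcal/mol for at least four in five counted steps. Tried on this step: 20.7 kcal/mol with 2.7 kcal/mol taken off comes to 18.0 kcal/mol; the calculation gives 17.8 kcal/mol: 0.2 kcal/mol off, inside the margin. This step's electronic barrier is better taken from ωB97M-V/def2-TZVP, which on the same geometries gives 37.9 kcal/mol.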